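Two bonds have to be made in `Fc1ccccc1[C:9]#[N+:2][CH2-:4].C1CC[C:6](=[O:8])C1>>Fc1ccccc1[C:9]1=[N:2][CH2:4][O:8][C:6]12CCCC2`: C9-C6 and C4-O8. Nothing is drawn as breaking outright. Take the left side atom by atom. C9 carries the fluorophenyl ring, with the fluorine on the ring carbon next to the one bonded to C9. C9 is bonded to N2, and N2 to C4, the methylene end. N2 bears the formal positive charge and C4 the formal negative one. In the ketone, C6 is the carbonyl carbon and O8 its oxygen. C9 has to reach C6, and C4 has to reach O8. C6-O8 drops to a single bond, and C9-N2 drops from a triple to a double bond. The product carries no formal charges. Its atoms C9, N2, C4, O8 and C6 make a new five-membered ring, and C6 is shared with the five-membered carbon ring of the ketone. The step drawn here, read from left to right, is a 1,3-dipolar cycloaddition of a nitrile ylide to a carbonyl group.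

Anyone weighing up this pair of molecules wants a number for the climb. How high is the barrier? And how far does that number differ from level to level, on the same structures? The saddle point and the minima on both sides were optimised at B3LYP-D3(BJ)/def2-SVP, and each other level here is a single point on those geometries. From here on, the setting, unless another is named: electronic energy, B3LYP-D3(BJ)/def2-SVP, the gas phase, with a barrier measured from the separated molecules.

Start with the level of the geometries themselves, where the step has a 4.5 kcal/mol barrier above the separated molecules, in electronic energy at B3LYP-D3(BJ)/def2-SVP in the gas phase. The whole reaction, from the two molecules to the ring, shows a reaction energy that comes to -52.1 kcal/mol between the separate, relaxed molecules of the two sides, in electronic energy at B3LYP-D3(BJ)/def2-SVP in the gas phase.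

Next in line is B3LYP/6-31G(d). Here the step has a 13.1 kcal/mol barrier above the separated molecules, in electronic energy at B3LYP/6-31G(d)//B3LYP-D3(BJ)/def2-SVP in the gas phase. The same single point brings a reaction energy that comes to -45.8 kcal/mol between the separate, relaxed molecules of the two sides, in electronic energy at B3LYP/6-31G(d)//B3LYP-D3(BJ)/def2-SVP in the gas phase. With B3LYP-D3(BJ)/def2-SVP as the reference, B3LYP/6-31G(d)//B3LYP-D3(BJ)/def2-SVP gives a barrier, counted from the separated molecules, that is 8.6 kcal/mol higher, in electronic energy in the gas phase.

Then comes a different name, PBE0-D3(BJ)/def2-SVP. The step now shows a 3.6 kcal/mol barrier above the separated molecules, in electronic energy at PBE0-D3(BJ)/def2-SVP//B3LYP-D3(BJ)/def2-SVP in the gas phase. For the whole reaction this single point brings a reaction energy that comes to -60.2 kcal/mol between the separate, relaxed molecules of the two sides, in electronic energy at PBE0-D3(BJ)/def2-SVP//B3LYP-D3(BJ)/def2-SVP in the gas phase. With B3LYP-D3(BJ)/def2-SVP as the reference, PBE0-D3(BJ)/def2-SVP//B3LYP-D3(BJ)/def2-SVP moves the barrier, counted from the separated molecules, by no more than 0.9 kcal/mol, in electronic energy in the gas phase: the two values count as about the same.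

Last comes PBE0-D3(BJ)/def2-TZVP, where the step stands at a 5.6 kcal/mol barrier above the separated molecules, in electronic energy at PBE0-D3(BJ)/def2-TZVP//B3LYP-D3(BJ)/def2-SVP in the gas phase. The closing number from the same single point is a reaction energy that comes to -55.1 kcal/mol between the separate, relaxed molecules of the two sides, in electronic energy at PBE0-D3(BJ)/def2-TZVP//B3LYP-D3(BJ)/def2-SVP in the gas phase.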